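Drawn in full, `C=[C:4]1[N:2](C)[C:1](=O)[CH:8]1N>>N[CH:8]=[C:1]=O.C=[C:4]=[N:2]C` is the first reaction and `CC(C)[CH2:5][C:10](O)(O)[OH:7]>>O[C:10](O)=[O:7].CC(C)[CH3:5]` is the second reaction. How far apart do the barriers lie, in electronic energy and in free energy, for the cleavage of the four-membered lactam ring in the first reaction and for the loss of isobutane from the triol in the second reaction?

The first reaction starts from a four-membered lactam, a cyclic amide. Its ring runs from the carbonyl carbon C1 to N2, from N2 to C4, from C4 to C8, and from C8 back to C1. Each ring atom carries something outside the ring. C1 bears the carbonyl oxygen, N2 a methyl group, C4 a methylene end joined by a double bond, and C8 an amino group and one hydrogen.

Two opposite bonds of that ring are the ones that go. C8-C4 breaks, and N2-C1 breaks in the same step. The bonds that stay in place change as well: C8-C1 rises to a double bond, and N2-C4 rises to a double bond. No new pair of atoms becomes bonded. The reacting atoms C1, N2, C4 and C8 form a ring of four atoms at the saddle point.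

At the end the ring is gone, and a ketene and a ketenimine stand in its place. In the ketene C1 lies between C8 and the oxygen, with a double bond on each side, and the amino group is still on C8. In the ketenimine C4 lies between the methylene end and N2, again with a double bond on each side, and the methyl group is still on N2. The hydrogens of the first reaction sit on the methylene end, in the methyl group, on the ring carbon with the amino group, and on the amino group itself, and each stays on the atom that carries it at the start.

The second reaction starts from an open chain, a triol in which all the hydroxyl groups stand on one carbon. That carbon is C10, and one of its hydroxyl groups is O7 with its hydrogen H7. The fourth substituent of C10 is the methylene carbon C5, joined in turn to a carbon that bears two methyl groups; C5 and these carbons make up an isobutyl group. The molecule has no ring.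

Here a hydrogen changes its partner. O7-H7 breaks, C5-H7 forms, and C10-C5 breaks in the same step. C10-O7 rises to a double bond. The reacting atoms C5, H7, O7 and C10 form a ring of four atoms at the saddle point. At the end C10 is the central carbon of carbonic acid, with O7 as its carbonyl oxygen and the two remaining hydroxyl groups in place, and C5 is a methyl carbon of isobutane, with the former H7 as its new hydrogen. The other hydrogens sit on those hydroxyl groups and along the isobutyl group, each on the atom that carries it at the start.

Read side by side, the drawings share some features. Each reaction breaks a carbon-carbon bond. The first reaction opens a ring with a nitrogen in it, and the second reaction cuts an open chain that has oxygen and carbon as its heavy atoms. The carbon-oxygen double bond of the first reaction is there from the start, and that of the second reaction is new at the end. The ketene and the ketenimine each hold two adjacent double bonds, carbonic acid holds one double bond, and isobutane holds none. The groups differ as well: an amino group, a methyl group and a methylene end in the first reaction, hydroxyl groups and an isobutyl group in the second reaction.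

For the lactam and the triol held side by side, in the second reaction a hydrogen is among the atoms whose bonds form or break, in the first reaction none is; both start from one molecule and end as more than one; the two are paired because their electronic barriers lie within 5.0 kcal/mol, their heavy atoms within three, they share no molecule and are not of one class.

All barriers here stand at ωB97M-V/def2-TZVP on geometries from B3LYP-D3(BJ)/def2-SVP in the gas phase; each barrier is counted from the minimum at the reactant end of the path. Temperature 298.15 K; zero-point and thermal terms from a frequency calculation at B3LYP-D3(BJ)/def2-SVP.

The first reaction's barrier in kcal/mol: electronic energy 76.0; with zero-point energy 72.1; enthalpy 72.7; free energy (harmonic, 1 atm) 71.4; free energy (low modes after Grimme, 1 M) 71.6.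

The second reaction's barrier in kcal/mol: electronic energy 76.4; with zero-point energy 71.2; enthalpy 71.3; free energy (harmonic, 1 atm) 70.5; free energy (low modes after Grimme, 1 M) 70.8.

A move of the standard state from 1 atm to 1 M changes neither free-energy barrier: one species goes in and one saddle point comes out in each reaction. What is left of the last step once the standard state is set aside, about +0.1 in the first reaction and about +0.4 kcal/mol in the second, is the low modes' treatment after Grimme.

In electronic energy and in free energy (low modes after Grimme, 1 M) alike the two barriers lie within 1.0 kcal/mol of each other. Step by step, the first reaction's barrier less the second's changes by +1.3 with zero-point energy, by +0.5 on the way to enthalpy, by -0.5 on the way to free energy and by -0.1 kcal/mol in the last step: together +1.2 kcal/mol, from -0.4 kcal/mol in electronic energy to +0.8 kcal/mol in free energy (low modes after Grimme, 1 M); a plus raises the first reaction's barrier against the second's. The largest of the four parts is that of zero-point energy; that step leads in 81 of every 100 pairs of this kind (a hydrogen at the changing bonds in one reaction alone; both from one molecule to more than one) chosen as this one is, computed alike, in which one step leads at all. Adding zero-point energy moves the second reaction's barrier by -5.2 and the first reaction's by -3.9 kcal/mol: the second reaction's step is the lower.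

In the second reaction O7-H7 sits in a hydroxyl group on C10, the carbon that also carries C5.

Counted off the drawings, the first reaction has eight bonds to hydrogen at its start and the second twelve. Above 2,500 cm-1 the first reaction has eight modes in the reactant and eight at the saddle point, the second twelve and eleven; in both the first count equals the number of bonds to hydrogen atoms; O7-H7, the one bond to hydrogen that breaks in the second reaction, stands beside one such mode that is missing at its saddle point; the first reaction has no bond to hydrogen that breaks and keeps every such mode.

The modes above 2,500 cm-1 move the first reaction's barrier by +0.3 and the second's by -5.7 kcal/mol: the second reaction's part is the lower; all other modes together move the first's by -4.2 and the second's by +0.5 kcal/mol.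

As in 82 of 100 pairs of this kind, the reaction with a hydrogen among the atoms whose bonds form or break has the lower zero-point step; this share is counted over all pairs of the kind, and asks only which zero-point step is the lower.

The modes above 2,500 cm-1 are the stretches of the bonds to hydrogen; in the second reaction the hydrogen whose bond breaks has no such stretch at the saddle point, and that stretch's zero-point energy comes off the barrier; all other modes together close again 4.7 kcal/mol of the gap of 6.0 kcal/mol that the modes above 2,500 cm-1 put between the two zero-point steps.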